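In the drawing `C[CH2:5][CH:4](O)[C:9](=O)O>>C/[CH:5]=[CH:4]\O.O=[CH:9]O`, C4 bears a hydroxyl group and a carboxylic acid group, whose carbon is C9, and its neighbour C5 is a methylene carbon bearing a methyl group. This step is classed by the bonds that change in it: a carbon-hydrogen bond forms, a carbon-carbon bond breaks, a carbon-hydrogen bond breaks and a carbon-carbon single bond becomes a double bond; the other members are steps that start from one molecule, taken from two public data sets and computed anew, that share this pattern. The class takes in which changing bonds share an atom and leaves out all else in a structure; in size the members go up to 10 non-hydrogen atoms. The reactant `C[CH2:5][CH:4](O)[C:9](=O)O` is a hydroxy acid with an open carbon chain. C9 carries a carbonyl oxygen and a hydroxyl group and is joined to C4. H5 is one of the two hydrogens on C5. In this step H5 passes from C5 to C9: the new bond C9-H5 forms, C5-H5 is lost and C4-C9 breaks. C4-C5 rises to a double bond. At the saddle point the reacting atoms C4, C5, H5 and C9 form a ring of four atoms. One molecule gives two. The first product, `C/[CH:5]=[CH:4]\O`, is an enol, drawn with its methyl and hydroxyl groups on the same side of the new double bond; C5 now bears the methyl group and a hydrogen, C4 the hydroxyl group and a hydrogen. The second, `O=[CH:9]O`, is formic acid, in which C9 now bears the former H5 where C4 stood. Both barriers are electronic energies in the gas phase, counted from the minimum at the reactant end of the path, on geometries from B3LYP-D3(BJ)/def2-SVP. -0.3 kcal/mol: by so much this step's barrier moves from B3LYP/def2-SVP, 93.0 kcal/mol, to B3LYP-D3(BJ)/def2-SVP, 92.7 kcal/mol. Eight of ten of the 309 steps of its class computed alike show a move between -0.6 kcal/mol and +0.3 kcal/mol, with a median of -0.2 kcal/mol: this step lies inside that span. In the median the class hardly moves, by -0.2 kcal/mol: what matters is the allowance; for a next step computed alike expect the barrier at B3LYP-D3(BJ)/def2-SVP within 0.5 kcal/mol of its barrier at B3LYP/def2-SVP plus the class's median: eight of ten or more of the counted steps lay inside. Two distances for this step: 0.3 kcal/mol between its barriers at B3LYP/def2-SVP and at B3LYP-D3(BJ)/def2-SVP as they stand, 0.1 kcal/mol once the median is added (92.8 kcal/mol): the latter is within the allowance. This step is itself among the 309 steps counted.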